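The forecaster could see the two drawn structures, the list of bonds that change, and the method that would be used. It could see no energy, no distance and no bond order from the calculation.

What do the structures say? The reactant is `C[C@H](C#N)C=O`, written with labels as `C[C@H:3]([C:9]#[N:7])[CH:2]=[O:6]`. C3 carries a methyl group, the cyano group through C9, and the formyl group through C2. The product is `C[C@@H:3]1[N:7]=[C:9]1[O+:6]=[CH-:2]`. C3-C2 breaks. C3-N7 forms and closes a ring of three atoms, C3, N7 and C9. O6-C9 forms, so the formyl fragment is now held through its oxygen. As drawn, O6 bears a positive formal charge and C2 a negative one. The reacting atoms C2, C3, N7, C9 and O6 make up a ring of five atoms at the transition state.

How high did the forecaster think the climb would be? The forecaster reasoned that nothing in the reactant helps the rearrangement along. It thought the nitrogen of the cyano group a poor nucleophile toward a saturated carbon, and it thought the carbonyl oxygen a poor nucleophile toward the carbon of the cyano group. The forecaster judged the cleaving bond an ordinary single bond that would get no electronic push from the methyl group. The forecaster pictured the geometry that brings nitrogen and oxygen to their new partners as cramped. It expected a very high barrier.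

Where on the path did it put the transition state? The forecaster held that the product, a small ring with separated charges, should lie high above the reactant. The forecaster concluded that the transition state should therefore look like the product. The breaking bond was expected to be long there already, and the new bond from oxygen was expected to be on its way to closing.

What does the geometry of the saddle point look like? The calculation gives 2.13 Å for C3-N7 and 1.52 Å for O6-C9 and 2.57 Å for C3-C2 at the transition state. For reference, the calculation has a C3-C2 distance of 1.53 Å at the reactant end of the path, and it has an O6-C9 distance of 1.37 Å at the product end of the path beside a C3-N7 distance of 1.60 Å.

How far have the bonds changed? One convention is needed here: by bond order is meant the Wiberg bond order in the IAO basis, by charge the IAO charge, at B3LYP-D3(BJ)/def2-SVP. By that measure the calculation finds that C3-C2 stands at 82% of its change in bond order at the transition state, that O6-C9 stands at 73% of its change in bond order and that C3-N7 stands at 60% of its change in bond order. On average, the three forming and breaking bonds have made 72% of their change in bond order on average. As for the course of the path, the path has a single stage.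

How does the charge move? On the departing formyl carbon the calculation gives 0.27 e on C2 at the reactant end of the path and then -0.11 e on C2 at the transition state.

How high is the climb? The convention for the energies comes in at this point: barriers are counted from the minimum at the reactant end of the path; unless something else is named they are given in electronic energy, in the gas phase, at M06-2X/def2-TZVP//B3LYP-D3(BJ)/def2-SVP. The calculation gives a 124.3 kcal/mol barrier in electronic energy above the minimum at the reactant end of the path at M06-2X/def2-TZVP//B3LYP-D3(BJ)/def2-SVP in the gas phase. Between the two ends it gives a reaction energy of 103.0 kcal/mol in electronic energy between the minima at the two ends of the path at M06-2X/def2-TZVP//B3LYP-D3(BJ)/def2-SVP in the gas phase.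

What became of the guesses? On the height: the blind forecast of 70.0 kcal/mol for the barrier in electronic energy above the minimum at the reactant end of the path at M06-2X/def2-TZVP//B3LYP-D3(BJ)/def2-SVP in the gas phase came out 54.3 kcal/mol too low. On the place of the saddle point along the path: the blind forecast that the transition state would be late holds: this is a late transition state. On the bond from oxygen: the blind forecast of 1.80 Å for O6-C9 at the transition state came out 0.28 Å too long. On the cleaving bond: the forecast of 2.25 Å for C3-C2 came out 0.32 Å too short.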